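`c1cc([C:7]2=[CH:1][C:10](=[O:3])[C:8](=[O:4])[O:6]2)ccn1`

O6-C8 and C8-C10 are the bonds at issue in `c1cc([C:7]2=[CH:1][C:10](=[O:3])[C:8](=[O:4])[O:6]2)ccn1>>c1cc([C:7]([CH:1]=[C:10]=[O:3])=[O:6])ccn1.[C-:8]#[O+:4]`. The step drawn here, read from left to right, is a loss of carbon monoxide from a furan-2,3-dione to an alpha-oxoketene. The reactant, `c1cc([C:7]2=[CH:1][C:10](=[O:3])[C:8](=[O:4])[O:6]2)ccn1`, is built on a five-membered ring that runs O6, C7, C1, C10, C8 and back to O6. Within that ring C7 and C1 are joined by a double bond, C10 carries O3 as a carbonyl oxygen, and C8 carries O4 as another carbonyl oxygen, so the two carbonyl carbons C10 and C8 stand side by side. O6 is the one oxygen in the ring and links C7 to C8. C7 bears a pyridine ring, attached through the ring carbon opposite the pyridine nitrogen. C1 bears one hydrogen and stands between C7 and C10. C8 and C10 carry no substituent beyond their carbonyl oxygens. The pyridine ring is drawn the same on both sides.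

Two single bonds of the five-membered ring are the ones to go: O6-C8 breaks, and C8-C10 breaks. No bond forms between atoms that were unconnected. These two breaks take both ring neighbours from C8 and leave it attached to O4 alone. That pair departs as `[C-:8]#[O+:4]`, carbon monoxide, drawn with a negative formal charge on C8 and a positive one on O4. C8-O4 rises to a triple bond. Every other atom of the reactant stays in one open chain, `c1cc([C:7]([CH:1]=[C:10]=[O:3])=[O:6])ccn1`. O6 now has C7 as its sole neighbour, and O6-C7 rises to a double bond: the former ring oxygen is a ketone oxygen on C7, which still bears the pyridine ring. C1-C7 drops to a single bond. C10-C1 rises to a double bond, which gives the ketene unit of C1, C10 and O3. O3-C10 is drawn double on both sides. C10 now carries two double bonds, one to C1 and one to O3, and C1 keeps its hydrogen. The ketone carbon C7 and the ketene carbon C1 are directly bonded. One molecule goes in, and two come out.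

Counted from the minimum at the reactant end of the path, the energies are electronic, at B3LYP-D3(BJ)/def2-SVP in the gas phase; how far a bond has come is measured by the share made of its change in Wiberg bond order from end to end of the path. 27.6 kcal/mol is the barrier, +18.2 kcal/mol the reaction energy. The saddle point has O6-C8 at 2.08 Å (bond order 0.24) and C8-C10 at 2.06 Å (bond order 0.37). On the mean the two breaking bonds have come 67% of their way at the saddle point; the 158 steps of its class computed alike show a median of 69%, eight of ten between 65% and 74%: this step lies inside that span. Cut in two at their median reaction energy, +18.8 kcal/mol, these steps part so: the less uphill half has its saddle points at a median of 67%, the other half at 72%: in this class the bonds have come less far at the saddle points of the less uphill steps; this step is of the less uphill half. Its class beside two others computed alike, in the order of their median reaction energies; each gives that median and the median of how far the bonds have come at the saddle points: 145 steps of the kind a 1,3-dipolar cycloaddition of an azide to an alkyne: -66.6 kcal/mol, 22%; 2,117 steps of the kind a Claisen-type [3,3]-sigmatropic rearrangement of an allyl vinyl or allyl aryl ether, sulfide or amine: -16.3 kcal/mol, 44%; this step's own class, 158 steps: +18.8 kcal/mol, 69%. In 78 of every 100 steps of this step's class the bond that stands in O6-C8's place is further along at the saddle point than the one in C8-C10's, in 0 the other way round; in 22 the two are level or no call can be made; in this step O6-C8 is the further along. Eight of ten or more of the steps of this step's class keep within 5 points of its median; allow for as much on a next step of the class; less far the less uphill that next step is.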